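`CC[N-:6]/[N+:9](C)=[N:7]/C.C[C:1]#[C:2]C`

N6 carries an ethyl group and a formal negative charge. N9 in the middle carries a methyl group and the formal positive charge, and N7 at the other end carries a methyl group and a double bond to N9. C1 and C2 of the alkyne each carry one methyl group. The step as drawn: `CC[N-:6]/[N+:9](C)=[N:7]/C.C[C:1]#[C:2]C>>CC[N:6]1[N:9](C)[N:7](C)[C:1](C)=[C:2]1C`.

The step drawn here, read from left to right, is a 1,3-dipolar cycloaddition of an azimine to an alkyne.

Two bonds form, N7-C1 and N6-C2. N7-N9 drops to a single bond, and C1-C2 is drawn triple on the left and double on the right. The product is a five-membered ring of three nitrogens and two carbons.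

The forecaster reasoned that the negative charge on N6 and the lone pairs on the flanking nitrogens would raise the occupied frontier orbital of the dipole. It expected the main interaction to run from that orbital into the empty orbital of the alkyne. The forecaster reasoned that the dipole would be reactive enough to outweigh the two methyl groups on the alkyne. The forecaster reasoned that trading two pi bonds for two new single bonds would release energy, and that losing the charge separation of the dipole would add to it. The forecaster thought the weak nitrogen-nitrogen single bonds of the product would trim that gain, and that delocalization over the ring would give some back.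

Convention for everything below: unless the sentence names something else, read every energy as electronic energy at ωB97M-V/def2-TZVP on geometries from B3LYP-D3(BJ)/def2-SVP in the gas phase and every barrier as measured from the separated molecules. The climb to the saddle point comes out as a 30.0 kcal/mol barrier above the separated molecules, in electronic energy at ωB97M-V/def2-TZVP//B3LYP-D3(BJ)/def2-SVP in the gas phase. The blind forecast of 16.0 kcal/mol for the barrier in electronic energy above the separated molecules at ωB97M-V/def2-TZVP//B3LYP-D3(BJ)/def2-SVP in the gas phase lies 14.0 kcal/mol under the calculated value.

That is one number for one saddle point, and the kind of energy can be swapped. Next in line is a 31.5 kcal/mol barrier above the separated molecules, in electronic energy with zero-point energy at ωB97M-V/def2-TZVP//B3LYP-D3(BJ)/def2-SVP in the gas phase. The thermal correction brings a 30.6 kcal/mol barrier above the separated molecules, in enthalpy at ωB97M-V/def2-TZVP//B3LYP-D3(BJ)/def2-SVP in the gas phase. The same saddle point carries a 44.7 kcal/mol barrier above the separated molecules, in free energy (harmonic, 1 atm) at ωB97M-V/def2-TZVP//B3LYP-D3(BJ)/def2-SVP in the gas phase. A new treatment of the soft vibrations gives a 44.2 kcal/mol barrier above the separated molecules, in free energy (low modes after Grimme, 1 atm) at ωB97M-V/def2-TZVP//B3LYP-D3(BJ)/def2-SVP in the gas phase.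

A standard state is the reference concentration of each dissolved species at which its free energy is stated. On that footing the calculation has a 42.8 kcal/mol barrier above the separated molecules, in free energy (harmonic, 1 M) at ωB97M-V/def2-TZVP//B3LYP-D3(BJ)/def2-SVP in the gas phase. The companion number is a 42.3 kcal/mol barrier above the separated molecules, in free energy (low modes after Grimme, 1 M) at ωB97M-V/def2-TZVP//B3LYP-D3(BJ)/def2-SVP in the gas phase.

Now the zero of the count. The two partners also form a complex at the reactant end of the path, and the calculation shows a 21.6 kcal/mol barrier above the complex of the two partners, in electronic energy at ωB97M-V/def2-TZVP//B3LYP-D3(BJ)/def2-SVP in the gas phase. Its counterpart for the thermal picture is a 26.0 kcal/mol barrier above the complex of the two partners, in free energy (harmonic, 1 atm) at ωB97M-V/def2-TZVP//B3LYP-D3(BJ)/def2-SVP in the gas phase.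

The path ends at the product. The step has a reaction energy of -47.3 kcal/mol between the minima at the two ends of the path, in electronic energy at ωB97M-V/def2-TZVP//B3LYP-D3(BJ)/def2-SVP in the gas phase. The same path also carries a reaction energy of -44.8 kcal/mol between the minima at the two ends of the path, in electronic energy at B3LYP-D3(BJ)/def2-SVP in the gas phase. The molecules show a reaction energy of -53.0 kcal/mol between the separate, relaxed molecules of the two sides, in electronic energy at ωB97M-V/def2-TZVP//B3LYP-D3(BJ)/def2-SVP in the gas phase. The blind forecast of -55.0 kcal/mol for the reaction energy in electronic energy between the separate, relaxed molecules of the two sides at ωB97M-V/def2-TZVP//B3LYP-D3(BJ)/def2-SVP in the gas phase lies 2.0 kcal/mol under the calculated value and counts as a hit.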